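Take this reaction and read it with me: `[cH:7]1[cH:10][cH:5][n:6][n:2][cH:11]1.CS(=O)(=O)[C:8](C)=[CH2:1]>>CS(=O)(=O)[C@:8]1(C)[C@@H:11]2[CH:7]=[CH:10][C@@H:5]([N:6]=[N:2]2)[CH2:1]1`. As drawn, from left to right, this step is a Diels-Alder reaction of an azine with an alkene. Which bonds have to be made, and which broken? C5-C1 and C11-C8 form, and no link between two atoms is cut outright. What stands on the left? You have two molecules there. The first, `[cH:7]1[cH:10][cH:5][n:6][n:2][cH:11]1`, is pyridazine: a six-membered ring with the adjacent nitrogens N6 and N2 and four carbons, each carrying one hydrogen. The second, `[CH2:1]=[C:8](C)S(C)(=O)=O`, is an alkene with a methylene end, C1, and a substituted end, C8. What sits at the reacting atoms? C5 is bonded to N6 and C11 to N2, and each of these two ring carbons carries one hydrogen. C8 bears a methyl group and a methylsulfonyl group. And on the right? You have one bicyclic molecule, `C[C@:8]1(S(C)(=O)=O)[CH2:1][C@H:5]2[CH:10]=[CH:7][C@@H:11]1[N:2]=[N:6]2`, with C5 and C11 as its bridgeheads. Three bridges of two atoms join them. In the bridge of C1 and C8, C1-C8 drops to a single bond. In the bridge of the nitrogens, N6-N2 rises to a double bond. In the bridge of C7 and C10, C7-C10 rises to a double bond. C5-N6, N2-C11, C10-C5 and C7-C11 each drops to a single bond. All energies are electronic energies in the gas phase; the two levels differ in how the energy is computed, not in the structures: the geometries are those of B3LYP-D3(BJ)/def2-SVP; reaction energies are differences between the separate, relaxed molecules of the two sides. At M06-2X/def2-TZVP this step's reaction energy is -8.7 kcal/mol; at ωB97M-V/def2-TZVP it is -11.7 kcal/mol: the reaction energy shifts by -3.0 kcal/mol. In this class, with 586 steps counted, the median shift is -3.1 kcal/mol and eight of ten fall between -3.7 kcal/mol and -2.6 kcal/mol; this step is among those counted and lies inside that span. As to a further step of the class, the class's rule gives that step's reaction energy at ωB97M-V/def2-TZVP as the one at M06-2X/def2-TZVP less 3.1 kcal/mol; 0.6 kcal/mol is the margin, that span's farthest reach from its median; what the margin covers is the shift's spread among the counted steps, not the error of either level. For this step the rule yields -8.7 kcal/mol less 3.1 kcal/mol, that is -11.8 kcal/mol; the value computed at ωB97M-V/def2-TZVP is -11.7 kcal/mol; the difference, 0.1 kcal/mol, is inside the margin.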